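What are the barrier, the lengths of the two new bonds at the transition state and the position of that transition state on the path for the step `[CH2:9]=[NH+:2][CH2-:4].CO/[CH:1]=[CH:6]/C>>CO[C@H:1]1[CH2:4][NH:2][CH2:9][C@@H:6]1C`?

The forecaster pictured the chain from C9 through N2 to C4 as a strongly electron-rich dipole with a high-lying filled orbital. The step drawn here, read from left to right, is a 1,3-dipolar cycloaddition of an azomethine ylide to an alkene. Partner A is `[CH2:9]=[NH+:2][CH2-:4]`, which bears N2, C4 and C9, and partner B is `C/[CH:6]=[CH:1]/OC`, which bears C1 and C6.

The drawn structures give the frame of the answer. N2 stands between the two carbon ends of partner A, and as drawn it bears the formal positive charge while C4 bears the formal negative charge. C1 and C6 are the two carbons of the double bond of partner B. The methoxy group stands on C1 and the methyl group stands on C6. Two bonds form, C9-C6 and C4-C1, and they close a five-membered ring that holds C1, C4, N2, C9 and C6. C9-N2 drops to a single bond, and C6-C1 drops to a single bond.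

The forecaster reasoned that such a dipole should react fastest with electron-poor alkenes. Partner B should be electron-rich itself, and that should weaken the main orbital interaction. The forecaster expected this to push the barrier somewhat above that of a bare alkene. The reactivity of the dipole was thought to offset part of that effect.

The forecaster argued that the oxygen should donate into the double bond. That donation would make C6 the nucleophilic end of the alkene and C1 the end that accepts electron density. The forecaster reasoned that C4-C1 should therefore be the shorter and more developed bond at the transition state, and that C9-C6 should be the longer one. The methyl group on C6 should add to that difference.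

The forecaster judged the step quite exothermic because two new bonds replace a pi bond and a delocalized dipole. It concluded that the transition state should lie early, with both distances still well above their final values.

The calculation takes up these questions one by one. Here the level is ωB97M-V/def2-TZVP//B3LYP-D3(BJ)/def2-SVP in the gas phase, energies are told in electronic energy with zero-point energy and a barrier is measured from the complex of the two partners, save where something else is named. The overall energy change comes first: the calculation finds a reaction energy that comes to -61.8 kcal/mol in electronic energy with zero-point energy between the minima at the two ends of the path at ωB97M-V/def2-TZVP//B3LYP-D3(BJ)/def2-SVP in the gas phase.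

The frontier orbitals are the next thing to look at. Partner A has the HOMO of partner A at -4.3 eV at B3LYP-D3(BJ)/def2-SVP and the LUMO of partner A at 0.1 eV at B3LYP-D3(BJ)/def2-SVP. Partner B has the HOMO of partner B at -5.8 eV at B3LYP-D3(BJ)/def2-SVP and the LUMO of partner B at 0.9 eV at B3LYP-D3(BJ)/def2-SVP. Across the two partners, the gap from the HOMO of partner B to the LUMO of partner A at B3LYP-D3(BJ)/def2-SVP, 5.9 eV, is larger than the gap from the HOMO of partner A to the LUMO of partner B at B3LYP-D3(BJ)/def2-SVP, 5.2 eV.

Now the climb itself, which can be followed across several levels. Level after level on the same structures (the saddle point and the minima on both sides, from B3LYP-D3(BJ)/def2-SVP), the barrier in electronic energy with zero-point energy above the complex of the two partners in the gas phase reads 6.0 kcal/mol at B3LYP-D3(BJ)/def2-SVP, 4.8 kcal/mol at B3LYP-D3(BJ)/6-31G(d), 4.6 kcal/mol at PBE0-D3(BJ)/def2-SVP, 8.5 kcal/mol at ωB97X-D/def2-TZVP and 7.2 kcal/mol at ωB97M-V/def2-TZVP. The blind forecast of 10.0 kcal/mol for the barrier in electronic energy with zero-point energy above the complex of the two partners at ωB97M-V/def2-TZVP//B3LYP-D3(BJ)/def2-SVP in the gas phase was 2.8 kcal/mol too high.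

The geometry of the saddle point answers the second part of the question. This transition state is endo, and its reacting atoms form a ring of five. Endo and exo go by the alkene's methyl group here, and not by its ether group. The optimised structure has C9-C6 measuring 2.37 Å at the transition state. The forecast of 2.45 Å for C9-C6 was 0.08 Å too long, which counts as a hit. The other new bond appears with C4-C1 measuring 2.54 Å. The forecast of 2.15 Å for C4-C1 was 0.39 Å too short. The guess that C4-C1 would be the shorter of the two new bonds did not hold. The scale for both distances comes from the far end of the path, with C9-C6 measuring 1.54 Å at the product end of the path and C4-C1 measuring 1.56 Å.

The last part of the question concerns the position of the saddle point on the path. Charges are IAO charges and bond orders are Wiberg bond orders in the IAO basis, at B3LYP-D3(BJ)/def2-SVP. The two new bonds carry a C9-C6 bond order of 0.28 at the transition state and a C4-C1 bond order of 0.25. Within the old framework the structure has a C9-N2 bond order of 1.34, a C6-C1 bond order of 1.58 and an N2-C4 bond order of 1.31. On the flow of charge between the partners, partner A has given up 0.07 e of charge at the transition state, and partner B has taken up 0.07 e of charge at the transition state. The path runs in one stage. C9-C6 has made 26% of its change in bond order at the transition state, and C4-C1 has made 23% of its change in bond order. C9-C6 and C4-C1 are about equally far along at the transition state, and the pair shows a synchronicity of 0.94 at the transition state. The two forming bonds have made 25% of their change in bond order on average at the transition state. The blind forecast that the transition state would be early holds: the saddle point is early.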